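The forecaster could see the drawn structures and the list of changing bonds, and it could see no number of the calculation. The step as drawn is `COC[C:3]1=[CH:7][C:2](=O)[C@@H:5]1C#N>>COC/[C:3]([CH:7]=[C:2]=O)=[CH:5]/C#N`. As drawn, from left to right, this step is an electrocyclic ring opening of a cyclobutenone to a vinylketene.

The drawn reactant has a four-membered ring. Its ring atoms are C2, C5, C3 and C7, in that order around the ring. C2 carries the carbonyl oxygen, C3 the methoxymethyl group and C5 the cyano group, while C3 and C7 share the ring double bond. On the product side the ring is gone: C2-C5 breaks, C3-C5 rises to a double bond, C7-C3 drops to a single bond, and C2-C7 rises to a double bond, which leaves C7, C2 and the oxygen joined by two adjacent double bonds. The cyano group stays on C5, and the methoxymethyl group stays on C3. What the drawing leaves open is how high the barrier stands, how long C2-C5 is at the transition state and where on the path that point falls.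

The forecaster expected the methoxymethyl group on C3 to act as a spectator, a weakly donating alkyl group. It reasoned that the cyano group on C5 should stabilise the partial radical or anionic character building there as the bond stretches. That effect was expected to trim the barrier of the opening. The forecaster guessed a value for the barrier accordingly. It pictured C2-C5 at the transition state as stretched past a normal single bond and guessed a separation for it. It expected the new double bond between C3 and C5 to be only partly formed at that point. It expected the rotation of the substituents at C5 to be incomplete as well. The forecaster concluded that the transition state should stand midway along the path.

How high is the barrier in the calculation? For all energies from here on, barriers are counted from the minimum at the reactant end of the path; unless something else is named they are given in electronic energy, in the gas phase, at PBE0-D3(BJ)/def2-TZVP//B3LYP-D3(BJ)/def2-SVP. The step comes with a 21.5 kcal/mol barrier in electronic energy above the minimum at the reactant end of the path at PBE0-D3(BJ)/def2-TZVP//B3LYP-D3(BJ)/def2-SVP in the gas phase. The blind forecast of 27.0 kcal/mol for the barrier in electronic energy above the minimum at the reactant end of the path at PBE0-D3(BJ)/def2-TZVP//B3LYP-D3(BJ)/def2-SVP in the gas phase lies 5.5 kcal/mol over the calculated value. Across the step the calculation gives a reaction energy in electronic energy between the minima at the two ends of the path at PBE0-D3(BJ)/def2-TZVP//B3LYP-D3(BJ)/def2-SVP in the gas phase that comes to -6.9 kcal/mol. The saddle point on this path has a single imaginary frequency of 499i cm-1, and the path runs in one stage.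

Next comes the bond that opens. The optimised structures show a C2-C5 distance of 1.60 Å at the reactant end of the path and a C2-C5 distance of 2.16 Å at the transition state. The forecast of 2.12 Å for C2-C5 is 0.04 Å shorter than the calculated value and counts as a hit.

For the bonding, the charges are IAO charges and the bond orders are of Wiberg's kind, in the IAO basis, at B3LYP-D3(BJ)/def2-SVP. The bond that opens carries a bond order of 0.37 for C2-C5 at the transition state. Beside it the calculation shows a bond order of 1.28 for C2-C7, a bond order of 1.20 for C3-C5 and a bond order of 1.48 for C7-C3. For the cleavage itself, C2-C5 has covered 60% of the way to its product bond order. The blind forecast that the transition state would be central does not hold: this is a late transition state.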